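The bonds to make and to change can be read off the labels in `F/[CH:1]=[CH:5]/[CH:9]=[CH2:4].O=C/[CH:3]=[CH:6]/c1ccco1>>O=C[C@H:3]1[C@@H:1](F)[CH:5]=[CH:9][CH2:4][C@@H:6]1c1ccco1`. The diene is an open chain of four carbons, C1, C5, C9 and C4, with a fluorine on C1 and a bare methylene end at C4. Its partner is an unsaturated aldehyde with a two-carbon alkene, C3 and C6: C3 bears the formyl group, and C6 bears a furan ring, attached through the ring carbon next to the ring oxygen. Two bonds form between the partners: C4-C6 closes at one end of the diene and C1-C3 closes at the other. No bond is lost entirely. C4-C9 drops to a single bond, C5-C1 drops to a single bond, and C6-C3 drops to a single bond, while C9-C5 rises to a double bond. What is new in the product is a six-membered carbon ring, where C1 now carries its fluorine next to C3 with its formyl group, and C6 with the furan ring stands next to the methylene carbon C4. The path taken is the endo one, named by the formyl group, and that carbonyl is s-cis.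

This reaction's class has a card (a summary in numbers, counted over reactions of one class), which rests on 39 reactions of our own computing; each is, as drawn, a Diels-Alder reaction; they all pair a 1-substituted open-chain diene with an (E)-1,2-disubstituted alkene; of each the card counts the path that puts the dienophile's carbonyl, cyano or nitro group on its double bond endo (under the diene, towards its two inner carbons) and places the carbon that bears it 1,2 to the diene's substituted carbon on the new ring. All energies here are electronic, at ωB97M-V/def2-TZVP//B3LYP-D3(BJ)/def2-SVP in the gas phase, and a barrier is measured from the separated molecules. From 15.1 kcal/mol to 24.7 kcal/mol run the middle eight tenths of the card's barriers; the median of all is 18.4 kcal/mol. With each member left out in turn, the median of the others misses its barrier by 3.1 kcal/mol on the mean and comes within two kcal/mol for 51% of them. The other members' median gives this reaction 18.4 kcal/mol. The barrier that the calculation finds for this reaction is 18.0 kcal/mol. Held against the range that eight in ten of the card's barriers fill, this barrier lies inside it. By 0.4 kcal/mol the estimate is too high: a miss smaller than the card's mean error, 3.1 kcal/mol. For the two forming bonds the card keeps two counts: one of the shorter and one of the longer in each reaction; at the saddle point, in eight of ten of the card's reactions the shorter forming bond (C4-C6 here) measures between 1.99 Å and 2.17 Å; the card's estimate is 2.07 Å, the calculated length 2.15 Å; in eight of ten of the card's reactions the longer forming bond (C1-C3 here) measures between 2.30 Å and 2.57 Å; the card's estimate is 2.46 Å, the calculated length 2.29 Å.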